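`[CH2:3]=[O+:8][O-:9].COC(=O)[C:7](SC)=[CH2:4]`

What actually happens to the atoms when these two molecules react, and how high is the barrier on the way?

Start with the bonds. Two have to be made, C3-C7 and O9-C4, in this reaction: `[CH2:3]=[O+:8][O-:9].COC(=O)[C:7](SC)=[CH2:4]>>COC(=O)[C@@:7]1(SC)[CH2:3][O:8][O:9][CH2:4]1`.

Take the left-hand molecule atom by atom. C3 is a methylene carbon, double-bonded to O8. O8 carries the formal positive charge and is joined to O9, which carries the formal negative charge. The chain of three atoms C3, O8, O9 is the dipole, and its two ends, C3 and O9, are the atoms that take up new neighbours.

Now the alkene. C7 and C4 share a double bond. C4 is a methylene end, while C7 carries a methylthio group and a methoxycarbonyl group. See how the atoms pair up: C3 goes to the substituted carbon C7, and O9 goes to the methylene end C4. On the right-hand side C3-O8 drops to a single bond, and C7-C4 drops to a single bond as well. The formal charges on O8 and O9 are gone, and C7 keeps both of its groups. The drawn product holds a five-membered ring with two neighbouring oxygens in it.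

The step drawn here, read from left to right, is a 1,3-dipolar cycloaddition of a carbonyl oxide to an alkene.

With the atoms placed, we can follow the path from the reactant end. Three things are open: where the transition state lies, how high it stands, and how far the bond changes have come there. For the energies, barriers are counted from the complex of the two partners; unless something else is named they are given in electronic energy, in the gas phase, at B3LYP-D3(BJ)/def2-SVP. By bond order is meant the Wiberg bond order in the IAO basis, by charge the IAO charge.

Where does the transition state lie? The transition state comes at 32% of the stretch of the path in which the bonds change.

How high does it stand? The calculation gives a barrier in electronic energy above the complex of the two partners at B3LYP-D3(BJ)/def2-SVP in the gas phase that comes to 2.8 kcal/mol. Beside it stands a barrier in electronic energy above the complex of the two partners at ωB97M-V/def2-TZVP//B3LYP-D3(BJ)/def2-SVP in the gas phase that comes to 4.3 kcal/mol.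

How far have the bond changes come at that point? Judged by how far the bond changes have come at the transition state, 22% on average (under 40% early, over 60% late), the transition state is early; the per cent of the stretch says where it lies on the way, which is another measure. Along the path the bonds change in one stage.

Now look at the two new bonds, C3-C7 and O9-C4. 49% into the stretch of the path in which the bonds change, the electronic energy at B3LYP-D3(BJ)/def2-SVP in the gas phase stands at 0.1 kcal/mol above the complex of the two partners; C3-C7 is 2.25 Å long (bond order 0.38), O9-C4 is 2.00 Å long (0.49).

Again C3-C7 and O9-C4 are the bonds to watch. 96% into that stretch the energy stands at -39.9 kcal/mol; C3-C7 is 1.66 Å long (bond order 0.88), O9-C4 is 1.49 Å long (0.92).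

At 96% of that stretch the path is not yet at its end: the energy there lies 10.5 kcal/mol above the minimum at the product end of the path. The step has a reaction energy of -50.4 kcal/mol in electronic energy between the minima at the two ends of the path at B3LYP-D3(BJ)/def2-SVP in the gas phase.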